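Look at the reactant `N#CC[C:3]([S:7][CH2:8][CH:6]=[CH2:9])=[CH2:2]` before anything else. C3 carries three things: the terminal methylene C2 through a double bond, the sulfur S7, and a methylene group that bears the cyano group. On the other side of S7 hangs an allyl group: the methylene C8, then C6, then the terminal methylene C9. Now the product `N#CC[C:3](=[S:7])[CH2:2][CH2:9][CH:6]=[CH2:8]`. What has to happen? C2-C9 forms and S7-C8 breaks. C3-S7 rises to a double bond, and C8-C6 rises to a double bond. C2-C3 drops to a single bond, and C6-C9 drops to a single bond. The reacting atoms form a ring of six atoms at the transition state, and its shape is a boat.

What would you say from the structures alone? A forecaster who saw no number tried it. The forecaster reasoned that the bond from sulfur to carbon is long and weak, so it expected that bond to stretch readily. It therefore expected the cleavage of S7-C8 to change before the closing of C2-C9. The forecaster pictured one continuous passage in which the path would need no intermediate. The forecaster judged the new double bond to sulfur a poor reward, so it expected a reaction energy near zero and with it a central transition state. For the barrier, the forecaster assumed that the boat shape would add a penalty to the usual value of this rearrangement.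

Now walk the path with me. Two conventions come with us: what follows is electronic energy at B3LYP-D3(BJ)/def2-SVP in the gas phase wherever nothing else is named, with each barrier counted from the minimum at the reactant end of the path. Also, the bond orders are of Wiberg's kind, in the IAO basis.

Where do the two sigma bonds stand at a point between the reactant end and the top? Keep your eye on the gap between the two methylene ends and on the bond at sulfur: at 24% of the stretch of the path in which the bonds change the electronic energy at B3LYP-D3(BJ)/def2-SVP in the gas phase is 13.8 kcal/mol above the minimum at the reactant end of the path, with C2-C9 at 2.55 Å (bond order 0.11), S7-C8 at 2.15 Å (0.73).

Where does the top lie? The transition state comes at 52% of the stretch of the path in which the bonds change. On its position, the blind forecast that the transition state would be central holds: judged by how far the bond changes have come, the transition state is central.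

How high is the top? The calculation finds a 20.6 kcal/mol barrier in electronic energy above the minimum at the reactant end of the path at B3LYP-D3(BJ)/def2-SVP in the gas phase. On the same geometries the second method returns a 28.7 kcal/mol barrier in electronic energy above the minimum at the reactant end of the path at ωB97M-V/def2-TZVP//B3LYP-D3(BJ)/def2-SVP in the gas phase. Against the first of these, the blind forecast of 30.0 kcal/mol for the barrier in electronic energy above the minimum at the reactant end of the path at B3LYP-D3(BJ)/def2-SVP in the gas phase came out 9.4 kcal/mol too high.

Now turn to the product end of the path. Look at the same two bonds again there: at 96% of the stretch of the path in which the bonds change the electronic energy at B3LYP-D3(BJ)/def2-SVP in the gas phase is 4.8 kcal/mol above the minimum at the reactant end of the path, with C2-C9 at 1.61 Å (bond order 0.91), S7-C8 at 2.81 Å (0.05).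

Is there a resting place anywhere between the two ends? The blind forecast that the path would run in one stage holds: the path runs in one stage.

That leaves the sequence of the two bonds, and you can follow each by its midpoint. For the bond at sulfur, S7-C8 reaches half of its change at 46% of the stretch of the path in which the bonds change. For the carbon-carbon bond, C2-C9 reaches half of its change at 57% of that stretch. The blind forecast that S7-C8 would change before C2-C9 along the path has the numbers leaning for it: they put S7-C8 ahead, though not by enough on every measure for a firm call.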